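How high is the barrier of this step, and how far does the number differ from one level of theory to the next?

Let us begin with the drawing, and leave the numbers aside for a moment: `C=CC[N+:6](=[CH2:3])[O-:9].CCC[CH:7]=[CH2:4]>>C=CC[N:6]1[CH2:3][C@H:7](CCC)[CH2:4][O:9]1`. On the left, N6 carries a formal positive charge and three partners: the methylene end C3, joined by a double bond; O9, which carries a formal negative charge; and a three-carbon chain ending in a double bond. That chain's double bond stands apart from the reacting atoms and is still there in the product. In the second molecule, C7 carries the propyl group, and C4 is a bare methylene end.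

Now read across the arrow. C3-C7 forms, and O9-C4 forms. C3-N6 drops to a single bond, and C7-C4 drops to a single bond. The product holds a five-membered ring of N6, C3, C7, C4 and O9, with the propyl group on C7.

The step drawn here, read from left to right, is a 1,3-dipolar cycloaddition of a nitrone to an alkene.

At the saddle point the reacting atoms form a ring of five atoms, and the arrangement is endo. The saddle point and the minima on both sides were optimised at B3LYP-D3(BJ)/def2-SVP in gas phase; every other level here is a single point on those same structures. Three questions are open. How high is the barrier at each level? What energy separates the two sides of the arrow? How far does each level stand from the geometry's own value?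

Unless the sentence names something else, read every energy as electronic energy at B3LYP-D3(BJ)/def2-SVP in the gas phase and every barrier as measured from the separated molecules.

Level by level through the calculation, the barrier in electronic energy above the separated molecules in the gas phase, always with the saddle point and the minima on both sides as optimised at B3LYP-D3(BJ)/def2-SVP, comes to 8.6 kcal/mol at B3LYP-D3(BJ)/def2-SVP, 15.7 kcal/mol at B3LYP/6-31G(d), 16.5 kcal/mol at B3LYP/def2-SVP, 10.0 kcal/mol at M06-2X/6-31G(d), 13.8 kcal/mol at ωB97M-V/def2-TZVP and 13.3 kcal/mol at ωB97X-D/6-311+G(d,p).

Now the two sides of the arrow. The geometry's own level gives a -30.4 kcal/mol reaction energy between the separate, relaxed molecules of the two sides, in electronic energy at B3LYP-D3(BJ)/def2-SVP in the gas phase. Next comes a -26.2 kcal/mol reaction energy between the separate, relaxed molecules of the two sides, in electronic energy at B3LYP/6-31G(d)//B3LYP-D3(BJ)/def2-SVP in the gas phase. Then the calculation has a -23.8 kcal/mol reaction energy between the separate, relaxed molecules of the two sides, in electronic energy at B3LYP/def2-SVP//B3LYP-D3(BJ)/def2-SVP in the gas phase. The list goes on with a -40.9 kcal/mol reaction energy between the separate, relaxed molecules of the two sides, in electronic energy at M06-2X/6-31G(d)//B3LYP-D3(BJ)/def2-SVP in the gas phase. After that stands a -34.1 kcal/mol reaction energy between the separate, relaxed molecules of the two sides, in electronic energy at ωB97M-V/def2-TZVP//B3LYP-D3(BJ)/def2-SVP in the gas phase. The set closes with a -33.0 kcal/mol reaction energy between the separate, relaxed molecules of the two sides, in electronic energy at ωB97X-D/6-311+G(d,p)//B3LYP-D3(BJ)/def2-SVP in the gas phase.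

That leaves the distance of each barrier from the geometry's own value, taken in the same order. Going from B3LYP-D3(BJ)/def2-SVP to B3LYP/6-31G(d)//B3LYP-D3(BJ)/def2-SVP, in electronic energy in the gas phase, raises the barrier, counted from the separated molecules, by 7.1 kcal/mol. Next, going from B3LYP-D3(BJ)/def2-SVP to B3LYP/def2-SVP//B3LYP-D3(BJ)/def2-SVP, in electronic energy in the gas phase, raises the barrier, counted from the separated molecules, by 7.9 kcal/mol. For the third level, going from B3LYP-D3(BJ)/def2-SVP to M06-2X/6-31G(d)//B3LYP-D3(BJ)/def2-SVP, in electronic energy in the gas phase, raises the barrier, counted from the separated molecules, by 1.4 kcal/mol. For the fourth, going from B3LYP-D3(BJ)/def2-SVP to ωB97M-V/def2-TZVP//B3LYP-D3(BJ)/def2-SVP, in electronic energy in the gas phase, raises the barrier, counted from the separated molecules, by 5.2 kcal/mol. And for the fifth, going from B3LYP-D3(BJ)/def2-SVP to ωB97X-D/6-311+G(d,p)//B3LYP-D3(BJ)/def2-SVP, in electronic energy in the gas phase, raises the barrier, counted from the separated molecules, by 4.7 kcal/mol.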